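Shown `c12c(ccc3c1cccc3)C(=O)CC1(O2)CC[NH:9][CH2:3]C1.C1([N:4](C(=O)c2c1cccc2)[O:2])=O>>c1c2ccc3C(=O)C[C@]4(C[CH:3][NH:9]CC4)Oc3c2ccc1.[OH:2][N:4]1C(c2ccccc2C1=O)=O`, the forecaster thought of one light atom moving from C3 to O2. The forecaster saw the structures, the bonds that change, the method and the questions, and no number. The drawing shows a hydrogen atom transfer to the phthalimide N-oxyl radical.

What can be read off the drawing before anything is weighed? C3 is a ring carbon bonded to N9, and it loses H3. O2 is bonded to N4 of the phthalimide oxyl, and it gains H3. So C3-H3 breaks and H3-O2 forms.

What would those structures say about the height of the step? The forecaster reasoned that the nitrogen lone pair would stabilise the radical developing at C3 and weaken the bond to H3. It argued that the two carbonyl groups would make the oxyl electrophilic. That should give a polar match with the position next to nitrogen, with some charge transfer at the transition state. The forecaster concluded that an intrinsic barrier for this type of transfer would be reduced by this assistance. The loss of the stretching zero-point energy should lower the free barrier slightly as well.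

And what of the geometry at the top? The forecaster judged the new oxygen-hydrogen bond to be fairly weak for such a bond. That should give a nearly central transition state. The forecaster reasoned that H3-O2 would come out a little shorter than C3-H3 because of the smaller size of oxygen.

What has to be fixed before any height can be judged? The scale is gas-phase free energy (298 K, 1 atm, low modes after Grimme), from the partners' complex. Behind both geometries and energies stands OrbMol v2, which is a neural network potential. The potential imitates ωB97M-V/def2-TZVPD. Electronic energies were corrected by a small network taught on related steps at the potential's target DFT level.

How high, then, is the step? The calculation returns a barrier of 12.6 kcal/mol. The blind forecast of 11.0 kcal/mol for the barrier proved 1.6 kcal/mol too low. The start is one located arrangement of the partners, in one conformer, which need not be the lowest.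

What of the balance across the whole step? The calculation arrives at a reaction energy of 2.3 kcal/mol between the two end minima, with the products together as one complex.

Next come the heavy-atom neighbours of the moving hydrogen. The optimised structures have a C3-N9 distance of 1.46 Å at the reactant end, a C3-N9 distance of 1.40 Å at the saddle and a C3-N9 distance of 1.38 Å at the end of the path. On the oxyl side, the same three pictures carry an N4-O2 distance of 1.25 Å at the start of the path, an N4-O2 distance of 1.31 Å in the transition state and an N4-O2 distance of 1.36 Å at the end of the path.

What remains to be asked about is the hydrogen itself. How far does it stand from C3? The reactant has C3-H3 at 1.10 Å at the path's start, and the saddle point has C3-H3 measuring 1.23 Å at the saddle. The forecast of 1.29 Å for C3-H3 ended up 0.06 Å too long.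

And how far does it stand from O2? The product has H3-O2 measuring 0.99 Å at the end of the path, and the saddle point shows an H3-O2 separation of 1.42 Å at the saddle. The guess of 1.22 Å for H3-O2 proved 0.20 Å too short. The correction enters the electronic energy only, and the thermal terms are the potential's own.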